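`[Pd+:5](<-[P:3](C)(C)c1ccccc1)([c:6]1n(c(C(=O)NCc2c(cccc2)OCC(F)(F)F)c2CCC(Cc21)(C)C)C)<-[OH:2][B-:1](O)(O)[c:4]1ccc(cc1)F`

Next to the metal I find a phosphine, a pyrrole ring and a boronate oxygen. Pd5 is the centre I watch. `[Pd+:5](<-[P:3](C)(C)c1ccccc1)([c:6]1n(c(C(=O)NCc2c(cccc2)OCC(F)(F)F)c2CCC(Cc21)(C)C)C)<-[OH:2][B-:1](O)(O)[c:4]1ccc(cc1)F>>[Pd:5](<-[P:3](c1ccccc1)(C)C)(<-[OH:2][B:1](O)O)([c:6]1n(C)c(C(NCc2c(OCC(F)(F)F)cccc2)=O)c2c1CC(C)(CC2)C)[c:4]1ccc(cc1)F` The phosphine is dimethylphenylphosphine, bound through P3. The pyrrole ring sits on Pd5 through C6. Its nitrogen carries a methyl. The carbon on the other side of that nitrogen carries an amide arm, and that arm ends in a benzyl ring with a trifluoroethoxy group. A six-membered ring is fused to the pyrrole, and it holds two methyls on one carbon. On the boron side I read O2 and two further hydroxyl oxygens on B1, plus an aryl ring at C4. That ring has a fluorine opposite C4. The step is the transmetalation of an aryl boronate to palladium. I keep my eyes on C4. Pd5-C4 forms and C4-B1 breaks. The drawing leaves it out, but C4 bridges B1 and Pd5 from the start. Now the tool I use. The origin of energies and geometries is a neural network potential, OrbMol v2. Both ends of the drawing keep the phosphine and C6 on Pd5. Only this step of the coupling was computed, starting from the bound boronate.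

The forecaster saw a cationic palladium held to an anionic borate through the bridging oxygen O2, with the electron-rich C4 already leaning toward Pd5, and judged much of the approach prepaid. The para fluorine, the forecaster reasoned, withdrew too little to spoil the aryl group as a nucleophile, while three oxygens and a negative charge left the borate strongly activated. The site opposite P3 looked like a poor place to build a strong carbon bond, which the forecaster took to add some barrier and to hold the forming bond long, and a modest barrier seemed likely overall. The saddle was pictured as early to central, with C4 pyramidal inside the four-membered ring of Pd5, O2, B1 and C4. The forecaster then saw the charges cancel in the product, with boron turning neutral and planar, still weakly held through O2, and a real palladium-aryl bond in place. In the gas phase this neutralisation looked strongly downhill, even with the aryl group and C6 sitting cis and the oxygen donor weak.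

Now I read the calculation. At the transition state the four atoms on Pd5 pair off, C4 across from P3 and O2 across from C6. The angle P3-Pd5-C4 is 177° at the transition state and 176° after the step. I follow the forming bond first. Before the step Pd5-C4 is 2.32 Å, at the saddle point 2.15 Å, after the step 2.04 Å. The guess for the forming bond at the saddle point, 2.25 Å, lay 0.10 Å too long. Next I follow the bond to boron. C4-B1 goes from 1.66 Å before the step to 2.03 Å at the transition state. The guess for the breaking bond at the saddle point, 1.85 Å, lay 0.18 Å too short. I check the neighbours too. Pd5-P3 is 2.22 Å before the step, 2.28 Å at the saddle and 2.35 Å after the step. B1-O2 is 1.55 Å before the step, 1.47 Å at the saddle and 1.40 Å after the step. Before the step Pd5-O2 is 2.12 Å, at the transition state 2.16 Å. I note where these figures come from. The potential imitates ωB97M-V with def2-TZVPD. Energy comes last. Energies are gas-phase electronic energy, measured from the starting minimum. The climb costs a 12.7 kcal/mol barrier. The path started from one initial conformer. The guess for the barrier, 10.0 kcal/mol, proved 2.7 kcal/mol too low. The end lies 1.1 kcal/mol above the start. The step then carries a return barrier of 11.6 kcal/mol. For end minus start the guess was -16.0 kcal/mol, 17.1 kcal/mol too low.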